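In `C[C:3](C(=O)N[CH:6](N)[OH:1])=[O:7]>>C[CH:3](C(=O)N[C:6](N)=[O:1])[OH:7]`, C3-H6 and O7-H1 have to be made, and C6-H6 and O1-H1 have to be broken. In this step a carbon-hydrogen bond forms, a hydrogen-oxygen bond forms, a carbon-hydrogen bond breaks, a hydrogen-oxygen bond breaks, a carbon-oxygen single bond becomes a double bond and a carbon-oxygen double bond becomes a single bond; the steps of its class, steps that start from one molecule, taken from two public data sets and computed anew, all share this pattern of bonds between the same elements. Membership goes by the changing bonds and by which of them share an atom, not by what else the molecule bears; the largest member has 10 non-hydrogen atoms.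

What is the reactant? C3 is a ketone carbon: it bears a methyl group, the doubly bonded O7 and an amide carbonyl carbon. The nitrogen of that amide links to C6, which bears an amino group, H6 and the hydroxyl oxygen O1, with H1 on O1.

Where does each hydrogen go? H6 leaves C6 and lands on C3, and H1 leaves O1 and lands on O7. Two atoms, the amide carbon and its nitrogen, stand between C3 and C6.

What becomes of the two carbon-oxygen bonds? C6-O1 rises to a double bond, and C3-O7 drops to a single bond.

Which ring do the reacting atoms form? At the saddle point C3, O7, H1, O1, C6 and H6 form a ring of six atoms.

What is new in the product? C3 is now a secondary alcohol carbon, and C6 is now a urea carbonyl carbon, with the amino group and the amide nitrogen as its two nitrogens.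

Geometries from B3LYP-D3(BJ)/def2-SVP; on them electronic energies in the gas phase, barriers from the minimum at the reactant end of the path.

Between B3LYP-D3(BJ)/def2-SVP and ωB97M-V/def2-TZVP this step's barrier moves by +5.4 kcal/mol: from 33.1 kcal/mol to 38.5 kcal/mol. The 80 steps of its class computed alike show +3.2 kcal/mol in the median for that change, eight of ten between +1.9 kcal/mol and +5.4 kcal/mol: this step lies at the upper edge of that span. Take the barrier at B3LYP-D3(BJ)/def2-SVP of a next step computed alike and add the median of its class; the barrier at ωB97M-V/def2-TZVP should lie within 2.2 kcal/mol of that: the sum lay that near in eight of ten or more of the steps counted. If nothing is added, this step's barrier at B3LYP-D3(BJ)/def2-SVP is 5.4 kcal/mol off the one at ωB97M-V/def2-TZVP; the class's median added gives a sum of 36.3 kcal/mol, 2.2 kcal/mol away: within the allowance. This step belongs to the 80 steps counted.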